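Notes on this step, for later. What the forecaster could see: the structures, the bonds that change, the level, the medium and what was asked. What it could not see: any number from the calculation. The reaction as drawn is `Brc1ccc(S[C:7]([O:9][CH2:1][CH:4]=[CH2:5])=[S:8])cc1>>Brc1ccc(S[C:7](=[O:9])[S:8][CH2:5][CH:4]=[CH2:1])cc1`.

The step drawn here, read from left to right, is a concerted [3,3] rearrangement of an O-allylic thiono compound to the S-allylic thiolo compound.

Reading the reactant first. C7 is the central carbon. It holds S8 by a double bond, O9 by a single bond, and a second sulfur that carries a para-bromophenyl group. O9 carries the allyl chain, with C1 joined to C4 and C4 double-bonded to C5. Comparing the two sides, S8-C5 forms and O9-C1 breaks. C4-C5 drops to a single bond and C1-C4 rises to a double bond. In the core, S8-C7 drops to a single bond and C7-O9 rises to a double bond. The reacting atoms form a ring of six atoms: O9, C1, C4, C5, S8 and C7.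

Now the forecast. The forecaster reasoned that trading a carbon-sulfur double bond for a carbon-oxygen double bond would put the product well below the reactant. It reasoned that the large, polarizable S8 could begin bonding to C5 at long range. The forecaster thought the aryl thio substituent on C7 could delocalize charge during the reorganization. These features should lower the barrier relative to an all-oxygen allyl ester rearrangement. The forecaster inferred a figure for the barrier from these features. The forecaster pictured a ring in which O9-C1 would be stretched and S8-C5 would remain long. Because the new bond would be long, the old one partly broken and the product downhill, the transition state should be central.

Now the calculation, geometry first. At the saddle point the ring is a chair, its six atoms lying roughly as in the chair form of cyclohexane. What about the breaking bond? The path starts with O9-C1 at 1.44 Å at the reactant end of the path. The optimised saddle point has O9-C1 at 1.91 Å at the transition state. The forecast of 2.02 Å for O9-C1 is 0.11 Å longer than the calculated value and counts as a hit.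

And the bond being made? The same saddle point has S8-C5 at 2.64 Å. The forecast of 2.55 Å for S8-C5 is 0.09 Å shorter than the calculated value and counts as a hit. For scale, the path ends with S8-C5 at 1.84 Å at the product end of the path.

Lengths alone leave open how far the bonding has gone, so bond orders come next. By bond order is meant the Wiberg bond order in the IAO basis, by charge the IAO charge, at B3LYP-D3(BJ)/def2-SVP. The two bonds in question stand at an S8-C5 bond order of 0.27 at the transition state and an O9-C1 bond order of 0.42. Around the ring, the core has a C7-O9 bond order of 1.42 and an S8-C7 bond order of 1.43. The allyl chain has a C1-C4 bond order of 1.35 and a C4-C5 bond order of 1.60.

How far have the two main bonds come? S8-C5 has covered 28% of the way to its product bond order, and O9-C1 has covered 54% of the way to its product bond order. The two forming and breaking bonds have made 41% of their change in bond order on average. The calculation also assigns a synchronicity of 0.68 at the transition state. The blind forecast that the transition state would be central holds: this is a central transition state.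

As for the sequence, along the path O9-C1 changes before S8-C5. At the transition state, S8-C5 is less advanced than O9-C1. The path has a single stage.

Charges next, each atom at both points. The path starts with O9 with a charge of -0.28 e at the reactant end of the path and reaches O9 with a charge of -0.38 e at the transition state. For the carbon at the far end of the chain, it starts with C5 with a charge of -0.27 e at the reactant end of the path and reaches C5 with a charge of -0.19 e at the transition state.

Last come the energies. The level is ωB97M-V/def2-TZVP//B3LYP-D3(BJ)/def2-SVP in the gas phase and the energies are given in electronic energy, unless something else is named; a barrier is counted from the reactant at its lowest located minimum. For the step as a whole the calculation has a reaction energy in electronic energy between the separate, relaxed molecules of the two sides at ωB97M-V/def2-TZVP//B3LYP-D3(BJ)/def2-SVP in the gas phase that comes to -13.1 kcal/mol.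

How high is the climb? On the geometries optimised at B3LYP-D3(BJ)/def2-SVP, the saddle point's and those of the minima on both sides, the barrier in electronic energy above the reactant at its lowest located minimum in the gas phase comes to 26.4 kcal/mol at B3LYP-D3(BJ)/def2-SVP, 26.8 kcal/mol at B3LYP/6-31G(d), 24.3 kcal/mol at B3LYP-D3(BJ)/def2-TZVP, 33.7 kcal/mol at ωB97X-D/def2-SVP and 31.0 kcal/mol at ωB97M-V/def2-TZVP. The blind forecast of 26.0 kcal/mol for the barrier in electronic energy above the reactant at its lowest located minimum at ωB97M-V/def2-TZVP//B3LYP-D3(BJ)/def2-SVP in the gas phase lies 5.0 kcal/mol under the calculated value.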